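`O=[C:8]=[CH:9]Cl.c1csc([CH:1]=[O:2])c1`

A chlorine atom and a hydrogen atom sit on C9 of chloroketene, `O=[C:8]=[CH:9]Cl`. The neighbouring atom C8 bears no substituent apart from its doubly bonded oxygen, and it is joined to C9 by a second double bond. The partner is the aldehyde `c1csc([CH:1]=[O:2])c1`. Its carbon C1 carries a hydrogen atom and a thiophene ring, attached through the ring carbon next to sulfur, and its oxygen O2 is doubly bonded to C1. The thiophene ring is five-membered and holds one sulfur atom. The chlorine therefore stands directly on a reacting carbon of one molecule, and the thiophene ring stands directly on a reacting carbon of the other.

Two bonds form as the molecules join. C9-C1 forms between the chlorine-bearing carbon and the aldehyde carbon, and C8-O2 forms between the central ketene carbon and the aldehyde oxygen. In the same step, C9-C8 drops to a single bond and C1-O2 drops to a single bond.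

The product, `O=[C:8]1[C@H:9](Cl)[C@H:1](c2cccs2)[O:2]1`, is a cyclic ester with a four-membered ring of three carbons and one oxygen. The ring runs through C8, C9, C1 and O2 in that order. C8 keeps its doubly bonded oxygen, which now stands outside the ring, and it becomes the ester carbon, attached to the ring oxygen O2. Chlorine and hydrogen remain on C9, which lies between the ester carbon and C1. The thiophene ring and the former aldehyde hydrogen remain on C1, which is attached to the ring oxygen. C9 and C1 are both stereocentres in the product, and each is drawn with a defined configuration. The thiophene ring itself passes into the product unchanged, as a substituent on the lactone ring.

A card of this reaction's class is counted over 40 reactions that we have computed ourselves, each with a path that joins its two ends; each is, as drawn, a [2+2] cycloaddition of a ketene with a carbonyl compound to a beta-lactone; all of them pair a monosubstituted ketene with an aromatic aldehyde. A barrier counts from the separated molecules; all energies are electronic, at ωB97M-V/def2-TZVP//B3LYP-D3(BJ)/def2-SVP in the gas phase. From 12.4 kcal/mol to 24.0 kcal/mol run the middle eight tenths of the card's barriers; the median of all is 19.0 kcal/mol. With each member left out in turn, the median of the others misses its barrier by 3.7 kcal/mol on the mean and comes within two kcal/mol for 30% of them. This reaction's own estimate, made without it, is 19.1 kcal/mol. The barrier from the calculation itself is 19.0 kcal/mol. Among the card's barriers this one lies inside the span that holds eight of ten. The estimate is 0.1 kcal/mol too high; this miss is smaller than the card's mean error, 3.7 kcal/mol. At the saddle point, C9-C1: between 2.45 Å and 2.60 Å in eight of ten of the card's reactions, 2.54 Å by the card's estimate, 2.58 Å in the calculation; C8-O2: between 1.62 Å and 1.78 Å in eight of ten of the card's reactions, 1.70 Å by the card's estimate, 1.63 Å in the calculation. By how far its bonds have changed, this is an early transition state.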